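Read from the drawing, `C[C@H:5]1[CH:6]=[C:8](C2CCCC2)[CH2:9][C:4](=O)[O:3]1` is a six-membered ring closed through the ester oxygen O3. A methyl group and one hydrogen sit on C5, the carbon bonded to O3. The neighbouring ring carbon C6 carries one hydrogen and is double-bonded to C8, which bears a cyclopentyl group. C9 is a methylene group between C8 and the carbonyl carbon C4, and C4 is bonded to O3.

The whole step as drawn is `C[C@H:5]1[CH:6]=[C:8](C2CCCC2)[CH2:9][C:4](=O)[O:3]1>>C/[CH:5]=[CH:6]/[C:8](C1CCCC1)=[CH2:9].O=[C:4]=[O:3]`. The step drawn here, read from left to right, is a retro-hetero-Diels-Alder loss of carbon dioxide from a 3,6-dihydro-2-pyranone to a diene. Two bonds of the ring break, C9-C4 and C5-O3. C9-C8 rises to a double bond, C6-C5 rises to a double bond, C8-C6 drops to a single bond, and O3-C4 rises to a double bond. The carbon skeleton leaves as the diene `C=C(/C=C/C)C1CCCC1`, and the other product is carbon dioxide, `O=C=O`.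

The forecaster reasoned that the barrier would be governed by two sigma bonds breaking at once with only partial compensation from the forming pi bonds. The forecaster judged carbon dioxide to be a very poor dienophile. It expected the methyl group on C5 and the cyclopentyl group on C8 to lower the energy of the product side only modestly. It reasoned that the carbon-oxygen double bond gained and the conjugation of the diene would roughly balance the two sigma bonds lost. The forecaster concluded that the reaction energy would be positive.

Turning to the calculation, what follows is electronic energy at ωB97M-V/def2-TZVP on geometries from B3LYP-D3(BJ)/def2-SVP in the gas phase wherever nothing else is named, with each barrier counted from the reactant at its lowest located minimum. The calculation gives a barrier of 38.7 kcal/mol in electronic energy above the reactant at its lowest located minimum at ωB97M-V/def2-TZVP//B3LYP-D3(BJ)/def2-SVP in the gas phase for this step. As to the climb itself, the blind forecast of 46.0 kcal/mol for the barrier in electronic energy above the reactant at its lowest located minimum at ωB97M-V/def2-TZVP//B3LYP-D3(BJ)/def2-SVP in the gas phase was 7.3 kcal/mol too high. The two sides of the equation are separated by a reaction energy of 4.9 kcal/mol in electronic energy between the separate, relaxed molecules of the two sides at ωB97M-V/def2-TZVP//B3LYP-D3(BJ)/def2-SVP in the gas phase. The blind forecast of 3.0 kcal/mol for the reaction energy in electronic energy between the separate, relaxed molecules of the two sides at ωB97M-V/def2-TZVP//B3LYP-D3(BJ)/def2-SVP in the gas phase was 1.9 kcal/mol too low, which counts as a hit.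

The step can also be scored at other levels, and keeping the structures of the saddle point and of the minima on both sides as B3LYP-D3(BJ)/def2-SVP gave them, the barrier in electronic energy above the reactant at its lowest located minimum in the gas phase is 33.4 kcal/mol at B3LYP-D3(BJ)/def2-SVP, 33.9 kcal/mol at B3LYP/6-31G(d), 38.4 kcal/mol at PBE0-D3(BJ)/def2-SVP, 40.9 kcal/mol at ωB97X-D/def2-SVP and 38.7 kcal/mol at ωB97M-V/def2-TZVP. Taking the geometry's own level as the reference, going from B3LYP-D3(BJ)/def2-SVP to B3LYP/6-31G(d)//B3LYP-D3(BJ)/def2-SVP, in electronic energy in the gas phase, moves the barrier, counted from the reactant at its lowest located minimum, by 0.5 kcal/mol, which counts as about the same. Next, going from B3LYP-D3(BJ)/def2-SVP to PBE0-D3(BJ)/def2-SVP//B3LYP-D3(BJ)/def2-SVP, in electronic energy in the gas phase, raises the barrier, counted from the reactant at its lowest located minimum, by 5.0 kcal/mol, and going from B3LYP-D3(BJ)/def2-SVP to ωB97X-D/def2-SVP//B3LYP-D3(BJ)/def2-SVP, in electronic energy in the gas phase, raises the barrier, counted from the reactant at its lowest located minimum, by 7.4 kcal/mol.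

Last comes the medium: going from the gas phase to a conductor-like polarizable continuum model of acetonitrile at B3LYP-D3(BJ)/def2-SVP, in electronic energy, lowers the barrier, counted from the reactant at its lowest located minimum, by 3.7 kcal/mol, and going from the gas phase to the SMD (solvation model based on density) continuum model of acetonitrile at B3LYP-D3(BJ)/def2-SVP, in electronic energy, lowers the barrier, counted from the reactant at its lowest located minimum, by 2.8 kcal/mol. A further solvent completes the set: going from the gas phase to a conductor-like polarizable continuum model of toluene at B3LYP-D3(BJ)/def2-SVP, in electronic energy, lowers the barrier, counted from the reactant at its lowest located minimum, by 1.9 kcal/mol, and going from the gas phase to the SMD (solvation model based on density) continuum model of toluene at B3LYP-D3(BJ)/def2-SVP, in electronic energy, lowers the barrier, counted from the reactant at its lowest located minimum, by 1.1 kcal/mol.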